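`C[C:3](C)=[N+:5]=[N-:7].C/[CH:9]=[CH:1]/C>>C[C:3]1(C)[N:5]=[N:7][C@H:1](C)[C@H:9]1C`

`C[C:3](C)=[N+:5]=[N-:7].CS(=O)(=O)/[CH:9]=[CH:1]/C>>CS(=O)(=O)[C@@H:9]1[C:3](C)(C)[N:5]=[N:7][C@H:1]1C`

As drawn, from left to right, either reaction is a 1,3-dipolar cycloaddition of a diazo compound to an alkene.

The single change between the two structures is the group on C9: a methyl group in the methyl member, a methylsulfonyl group in the methylsulfonyl member, attached there through its sulfur atom, which also bears two oxygen atoms and a methyl group. All else is common to the two members. The diazo compound has two methyl groups on C3; C3 is bonded to N5 and N5 to the terminal N7, with a formal positive charge on N5 and a formal negative charge on N7. The alkene is drawn trans across the double bond C9-C1, and C1 bears a methyl group. In each member two bonds form, C3-C9 and N7-C1, and no bond breaks outright; C3-N5 drops to a single bond, and C9-C1 drops to a single bond. The changed group stands on C9, an atom of the new bond C3-C9, and next to C1, the alkene carbon that receives N7. Each product is a neutral ring of five atoms, C3, N5, N7, C1 and C9, with a double bond between the two nitrogen atoms, two methyl groups on C3, a methyl group on C1, and on C9 the group of its member.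

Gaps of 1.0 kcal/mol or less are left uncalled; both levels use one set of geometries, optimised at B3LYP-D3(BJ)/def2-SVP; for either member a barrier is the height above the separated molecules; all barriers here are electronic energies in the gas phase. At M06-2X/def2-TZVP one finds a barrier of 16.9 kcal/mol for the methyl member and of 6.8 kcal/mol for the methylsulfonyl member; the methylsulfonyl member's is the lower by 10.1 kcal/mol. The methyl member's barrier stands at 15.3 kcal/mol and the methylsulfonyl member's at 5.5 kcal/mol at ωB97M-V/def2-TZVP; the gap is 9.8 kcal/mol, and the lower barrier is the methylsulfonyl member's. With the change of level the methyl member's barrier moves by -1.6 kcal/mol and the methylsulfonyl member's by -1.3 kcal/mol: the gap (the methylsulfonyl member's barrier less the methyl member's) goes from -10.1 kcal/mol to -9.8 kcal/mol and so moves by 0.3 kcal/mol. Over 131 counted pairs, made of 148 reactions of this class, by size, the median move is 1.2 kcal/mol for a barrier and 0.3 kcal/mol for a gap, and eight gaps of ten move by 0.6 kcal/mol or less; of the 109 pairs whose gap is called at M06-2X/def2-TZVP, the order at ωB97M-V/def2-TZVP is the same in 108, the reverse in none and too close to call in 1; the count takes in this pair too. When a further pair of the class is taken up, carry the gap over from M06-2X/def2-TZVP to ωB97M-V/def2-TZVP unchanged and allow 0.6 kcal/mol, which covers eight cases of ten; a barrier by itself moves by 1.2 kcal/mol in the median, at least twice as far as a gap (0.3 kcal/mol); what is counted is what the change of level does to a pair's gap, not the error of either level. For this pair the gap's move is 0.3 kcal/mol: within the 0.6 kcal/mol that covers eight cases of ten; and the order stands: the lower barrier is the methylsulfonyl member's at M06-2X/def2-TZVP and at ωB97M-V/def2-TZVP.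

How often such an estimate holds was counted on some computed cases of the class; for further cases it may hold less often.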